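The first thought on seeing `O=[N+]([O-])c1ccc([C@@H:5]([CH:7]=[CH2:4])[O:2][C:8](C(Cl)(Cl)Cl)=[NH:6])cc1>>O=[N+]([O-])c1ccc(/[CH:5]=[CH:7]/[CH2:4][NH:6][C:8](C(Cl)(Cl)Cl)=[O:2])cc1` goes to the benzylic carbon and the nitrophenyl ring attached to it. As drawn, from left to right, this step is a [3,3]-sigmatropic rearrangement of an allylic imidate to an amide (the Overman type). The drawing can be read atom by atom. In the reactant, C5 carries the ring, a hydrogen, the oxygen O2 and the alkene carbon C7, and C7 is joined to the terminal carbon C4 by a double bond. O2 links C5 to C8, and C8 bears the trichloromethyl group and a double bond to N6. In the product, N6 sits on C4, C8 has a double bond to O2, and the new alkene joins C5 and C7 next to the ring. O2-C5 breaks and N6-C4 forms. C8-O2 rises to a double bond and N6-C8 drops to a single bond. C5-C7 rises to a double bond and C7-C4 drops to a single bond.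

The forecaster reasoned that partial positive character would develop at C5 as the carbon-oxygen bond stretched. It thought that the aryl ring would delocalize this character. It concluded that bond breaking would therefore run ahead of bond forming. The forecaster judged that the nitro group would dampen this benefit somewhat and would leave it in place. It assumed that the trichloromethyl group would lower the electron density at N6. The forecaster inferred that this weaker nucleophile would lengthen the forming bond and would push the barrier up. It guessed one figure for the barrier and one length for each of the two bonds, with the breaking bond expected to be the shorter. The forecaster concluded that the transition state would be central, since bond breaking would be advanced while bond formation would lag.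

The calculation begins at the saddle point itself. The optimised structure has a single imaginary frequency of 318i cm-1, and the motion in that mode involves both ends of the chain: of the stretching of the two forming and breaking bonds in the imaginary mode, N6-C4 makes up 54%.

The question of height comes next. Here, unless something else is named, an energy here is an electronic energy at ωB97M-V/def2-TZVP on geometries from B3LYP-D3(BJ)/def2-SVP in the gas phase, and a barrier is counted from the reactant at its lowest located minimum. The transition state computed for this step is a chair. Between the two ends of the step, the calculation places a reaction energy of -19.4 kcal/mol in electronic energy between the separate, relaxed molecules of the two sides at ωB97M-V/def2-TZVP//B3LYP-D3(BJ)/def2-SVP in the gas phase. The climb from the reactant comes out as a 33.6 kcal/mol barrier in electronic energy above the reactant at its lowest located minimum at ωB97M-V/def2-TZVP//B3LYP-D3(BJ)/def2-SVP in the gas phase. The blind forecast of 26.0 kcal/mol for the barrier in electronic energy above the reactant at its lowest located minimum at ωB97M-V/def2-TZVP//B3LYP-D3(BJ)/def2-SVP in the gas phase was 7.6 kcal/mol too low.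

How far each bond has come is the following question. In what follows, by bond order is meant the Wiberg bond order in the IAO basis, by charge the IAO charge, at B3LYP-D3(BJ)/def2-SVP. The two bonds that are made and broken show an O2-C5 bond order of 0.36 at the transition state and an N6-C4 bond order of 0.22. The bonds at C8 show a C8-O2 bond order of 1.35 and an N6-C8 bond order of 1.62. The bonds at C7 show a C5-C7 bond order of 1.32 and a C7-C4 bond order of 1.61. Measured against the two ends of the path, O2-C5 has made 60% of its change in bond order, and N6-C4 has made 22% of its change in bond order. The two forming and breaking bonds have made 41% of their change in bond order on average. The blind forecast that the transition state would be central holds: the transition state is central. At the transition state, O2-C5 is further along than N6-C4, and along the path O2-C5 changes before N6-C4.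

The charges on the atoms of the chain can be read in pairs. The oxygen has O2 with a charge of -0.33 e at the reactant end of the path and O2 with a charge of -0.45 e at the transition state. The terminal carbon has C4 with a charge of -0.26 e at the reactant end of the path and C4 with a charge of -0.16 e at the transition state.

The geometry remains. The breaking bond starts with an O2-C5 distance of 1.44 Å at the reactant end of the path and stretches to an O2-C5 distance of 1.99 Å at the transition state. The forecast of 2.08 Å for O2-C5 was 0.09 Å too long, which counts as a hit. On the forming side, the path ends with an N6-C4 distance of 1.45 Å at the product end of the path. The optimised saddle geometry has an N6-C4 distance of 2.36 Å at the transition state. The forecast of 2.25 Å for N6-C4 was 0.11 Å too short, which counts as a hit.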